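How high is the barrier of this step, and from where is it counted?

Look at the step as drawn, `C/[C:2]([N:4]=[N+:3]=[N-:1])=[N:5]\c1ccc(C2CC2)cc1>>C[c:2]1[n:4][n:3][n:1][n:5]1-c1ccc(C2CC2)cc1`, and at what sits around the reacting atoms. C2 carries a methyl group and the chain N4, N3, N1. N5 is doubly bonded to C2 and bears the aryl ring, whose para position holds a cyclopropyl group. On the right, the product holds a five-membered ring. The new bond N5-N1 closes it.

The step drawn here, read from left to right, is an azide-tetrazole ring closure.

Before any numbers, follow a forecaster who had only the structures. The forecaster reasoned that the cost would be mainly geometric. It reasoned that the azide arm would have to swing round until N1 came within bonding distance of N5. It thought that partial loss of the azide's stabilisation would add to that cost. The methyl group on C2 was thought to ease the closure slightly. The aryl group on N5 was expected to cost a little. The forecaster expected the closure to release energy because a new nitrogen-nitrogen sigma bond would form in a stabilised ring. It reasoned that the lost stabilisation of the azide would keep that release in check.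

Now we can turn to the count. Energies are given in electronic energy at ωB97M-V/def2-TZVP//B3LYP-D3(BJ)/def2-SVP in the gas phase, unless something else is named, and a barrier is counted from the reactant at its lowest located minimum. Only one molecule takes part in this step, so the count starts from that molecule. For the closure, the calculation arrives at a barrier in electronic energy above the reactant at its lowest located minimum at ωB97M-V/def2-TZVP//B3LYP-D3(BJ)/def2-SVP in the gas phase that comes to 14.6 kcal/mol. The blind forecast of 18.0 kcal/mol for the barrier in electronic energy above the reactant at its lowest located minimum at ωB97M-V/def2-TZVP//B3LYP-D3(BJ)/def2-SVP in the gas phase came out 3.4 kcal/mol too high.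

A second starting point is on offer, and from it the step shows a barrier in electronic energy above the minimum at the reactant end of the path at ωB97M-V/def2-TZVP//B3LYP-D3(BJ)/def2-SVP in the gas phase that comes to 14.6 kcal/mol.

Next comes the choice of method. Keeping the structures of the saddle point and of the minima on both sides as B3LYP-D3(BJ)/def2-SVP gave them, the barrier in electronic energy above the reactant at its lowest located minimum in the gas phase is 13.8 kcal/mol at B3LYP-D3(BJ)/def2-SVP, 12.6 kcal/mol at B3LYP/6-31G(d), 15.3 kcal/mol at M06-2X/6-31G(d), 17.5 kcal/mol at M06-2X/def2-TZVP and 14.6 kcal/mol at ωB97M-V/def2-TZVP. Each shift can also be read against the level that made the geometries. Going from B3LYP-D3(BJ)/def2-SVP to B3LYP/6-31G(d)//B3LYP-D3(BJ)/def2-SVP, in electronic energy in the gas phase, lowers the barrier, counted from the reactant at its lowest located minimum, by 1.2 kcal/mol. The next entry tells a different story in sign: going from B3LYP-D3(BJ)/def2-SVP to M06-2X/6-31G(d)//B3LYP-D3(BJ)/def2-SVP, in electronic energy in the gas phase, raises the barrier, counted from the reactant at its lowest located minimum, by 1.4 kcal/mol. For the larger basis with that same functional, going from B3LYP-D3(BJ)/def2-SVP to M06-2X/def2-TZVP//B3LYP-D3(BJ)/def2-SVP, in electronic energy in the gas phase, raises the barrier, counted from the reactant at its lowest located minimum, by 3.7 kcal/mol.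

Where does the step lead? The closure delivers a -19.0 kcal/mol reaction energy in electronic energy between the minima at the two ends of the path at ωB97M-V/def2-TZVP//B3LYP-D3(BJ)/def2-SVP in the gas phase. Its two sides also show a -19.0 kcal/mol reaction energy in electronic energy between the separate, relaxed molecules of the two sides at ωB97M-V/def2-TZVP//B3LYP-D3(BJ)/def2-SVP in the gas phase. The same path also carries a -12.6 kcal/mol reaction energy in electronic energy between the minima at the two ends of the path at B3LYP-D3(BJ)/def2-SVP in the gas phase. The blind forecast of -13.0 kcal/mol for the reaction energy in electronic energy between the separate, relaxed molecules of the two sides at ωB97M-V/def2-TZVP//B3LYP-D3(BJ)/def2-SVP in the gas phase came out 6.0 kcal/mol too high.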